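`C/[CH:6]=[CH:2]/[N-:9][N+:7]#[C:8]C(F)(F)F`

A methyl group sits on C6 and a trifluoromethyl group on C8, the two carbons joined in this step: `C/[CH:6]=[CH:2]/[N-:9][N+:7]#[C:8]C(F)(F)F>>C[C@H:6]1[CH:2]=[N:9][N:7]=[C:8]1C(F)(F)F`.

The step drawn here, read from left to right, is a 1,5-electrocyclisation of an N-vinyl nitrile imine.

What is the molecule on the left? It is an open chain carrying two formal charges: N9 bears the negative one and N7 the positive one. C6 and C2, each with one hydrogen, share a carbon-carbon double bond, drawn trans. C2 is bonded to N9, N9 to N7, and N7 to C8 by a triple bond.

What is the molecule on the right? It is a five-membered ring of three carbons and two nitrogens, with no formal charge on any atom. C6 is a drawn stereocentre, with its hydrogen, its methyl group, C2 and C8 around it.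

Which bonds change? C8-C6 forms and closes the ring. C2-C6 drops to a single bond, and N9-C2 rises to a double bond. The triple bond at C8 is drawn double on the right. No pair of atoms bonded on the left comes apart on the right.

Electronic energies in the gas phase are used throughout; the geometries come from B3LYP-D3(BJ)/def2-SVP and stay the same at both levels; a reaction energy is the difference between the reactant and the product, each at its lowest located minimum.

From B3LYP-D3(BJ)/def2-SVP to ωB97M-V/def2-TZVP this step's reaction energy goes from -38.9 kcal/mol to -51.2 kcal/mol: the reaction energy shifts by -12.3 kcal/mol.

For this class (153 counted steps), the shift has a median of -11.4 kcal/mol, eight of ten from -12.7 kcal/mol to -10.4 kcal/mol; this step is among those counted and lies inside that span.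

With a further step of this class in hand, the reaction energy at ωB97M-V/def2-TZVP is estimated as the one at B3LYP-D3(BJ)/def2-SVP less 11.4 kcal/mol; 1.3 kcal/mol is the margin, as far as that span reaches from the median; the margin tells how well the one level can stand in for the other in this class, not how accurate either is.

For this step the rule yields -38.9 kcal/mol less 11.4 kcal/mol, that is -50.3 kcal/mol, against -51.2 kcal/mol at ωB97M-V/def2-TZVP, 0.9 kcal/mol away, inside the margin; the rule aside, 12.3 kcal/mol separates the value at B3LYP-D3(BJ)/def2-SVP from the value at ωB97M-V/def2-TZVP.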